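What sits on the reacting atoms? The reaction as drawn is `C/[N+:9]([CH2-:2])=[CH:5]\C.C[C:3]#[C:4]c1ccco1>>C[N:9]1[CH2:2][C:3](C)=[C:4](c2ccco2)[C@H:5]1C`. In the azomethine ylide `C/[N+:9]([CH2-:2])=[CH:5]\C`, C2 is a methylene end with the formal negative charge, N9 bears a methyl group and the formal positive charge, and C5 bears a methyl group and one hydrogen. In the alkyne `C[C:3]#[C:4]c1ccco1`, C3 bears a methyl group and C4 bears a 2-furyl group.

Which bonds change? C5-C4 and C2-C3 form, and the reacting atoms make a ring of five atoms at the transition state. C5-N9 drops to a single bond, and the triple bond C4-C3 ends up as the double bond of the product `C[C:3]1=[C:4](c2ccco2)[C@@H:5](C)[N:9](C)[CH2:2]1`. In that ring N9 is joined to C2 and C5. C5 now carries four different groups: hydrogen, methyl, N9 and C4.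

What differs from member to member? The ylide stays the same, and so does the methyl group on C3. Only the group on C4 varies, and it stands directly on a reacting atom, next to the carbon that C5 attacks. Two members carry a furyl ring. In the 2-furyl member the ring is joined to C4 through the carbon next to the ring oxygen. In the 3-furyl member, `C[C:3]#[C:4]c1ccoc1`, one ring carbon lies between the attachment carbon and the oxygen. The other two members carry saturated groups. The propyl member, `C[C:3]#[C:4]CCC`, reaches C4 through a methylene unit of an unbranched chain. The isopropyl member, `C[C:3]#[C:4]C(C)C`, reaches C4 through a carbon with two methyl groups of its own.

What might the structures lead one to guess about the barriers? From the structures one would expect the ylide to give up electron density and the alkyne to take it up. The forecaster reasoned that the barrier would depend mainly on how well the alkyne accepts that density. It expected both furyl rings to help through conjugation with the triple bond, and it thought that they would spread the charge building at C4. The forecaster judged that the 2-furyl ring would conjugate more effectively because of an attachment carbon next to the ring oxygen. The 2-furyl member should then have the lowest barrier, with the 3-furyl member next. The forecaster thought that alkyl groups would neither accept density nor delocalize anything, which would put both alkyl members above the furyl pair. Isopropyl should stand above propyl, since the forecaster pictured its branch pressing on the methyl group on C5 while a linear chain could swing away.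

How high are the barriers? For all that comes now, the level is ωB97M-V/def2-TZVP//B3LYP-D3(BJ)/def2-SVP in the gas phase, the energies are given in electronic energy and a barrier is counted from the separated molecules, unless something else is named. The blind forecast that the barriers would rise in the order the 2-furyl member, the 3-furyl member, the propyl member and the isopropyl member holds as far as the calculation tells them apart: in rising order of the barrier in electronic energy above the separated molecules at ωB97M-V/def2-TZVP//B3LYP-D3(BJ)/def2-SVP in the gas phase: the 2-furyl member, -2.8 kcal/mol; the 3-furyl member, -0.9 kcal/mol; the isopropyl member, 0.9 kcal/mol, and the propyl member, 1.3 kcal/mol, about the same. Across the whole set the calculation finds a range of 4.1 kcal/mol between the lowest and the highest value of the barrier in electronic energy above the separated molecules at ωB97M-V/def2-TZVP//B3LYP-D3(BJ)/def2-SVP in the gas phase in the series.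

Next comes the energy of the whole reaction, from the two separate partners to the closed ring. In rising order of the reaction energy in electronic energy between the separate, relaxed molecules of the two sides at ωB97M-V/def2-TZVP//B3LYP-D3(BJ)/def2-SVP in the gas phase: the 2-furyl member, -91.6 kcal/mol; the 3-furyl member, -90.4 kcal/mol, and the propyl member, -89.7 kcal/mol, about the same; the isopropyl member, -87.3 kcal/mol. Does the reaction energy go along with the barrier here? Among the four members, in every pair that differs in both, the lower barrier in electronic energy above the separated molecules at ωB97M-V/def2-TZVP//B3LYP-D3(BJ)/def2-SVP in the gas phase goes with the lower reaction energy between the separate, relaxed molecules of the two sides; in one further pair the barrier differs though the reaction energy does not.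

Now the bonds themselves: by bond order is meant the Wiberg bond order in the IAO basis, at B3LYP-D3(BJ)/def2-SVP. How far has each member come at its saddle point? The transition state is early in all four members. Averaged over the two new bonds, the four members stand as follows. The two forming bonds have made 15% of their change in bond order on average at the transition state of the 2-furyl member, and the two forming bonds have made 18% of their change in bond order on average at the transition state of the 3-furyl member. The two forming bonds have made 18% of their change in bond order on average at the transition state of the propyl member, and the two forming bonds have made 18% of their change in bond order on average at the transition state of the isopropyl member.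

How evenly do the two new bonds change from member to member? In rising order of the synchronicity at the transition state: the 2-furyl member, 0.75, and the 3-furyl member, 0.79, about the same; the isopropyl member, 0.96, and the propyl member, 0.96, about the same.

What does each bond do on its own? Take the furyl pair bond by bond. C5-C4 has covered 11% of the way to its product bond order at the transition state of the 2-furyl member, and C2-C3 has covered 18% of the way to its product bond order. C5-C4 has covered 14% of the way to its product bond order at the transition state of the 3-furyl member, and C2-C3 has covered 21% of the way to its product bond order. The two alkyl members need one clause each. C2-C3 and C5-C4 are about equally far along at the transition state of the propyl member, and at the transition state of the isopropyl member, C2-C3 and C5-C4 are about equally far along.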